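What happens to the bonds in `CC(=O)[N-:5][N+:3](C)=[CH2:7].CC(=O)[C:1](C)=[CH2:9]>>CC(=O)[N:5]1[N:3](C)[CH2:7][C@@:1](C)(C(C)=O)[CH2:9]1`, and how far does the barrier of this step depend on the kind of calculation?

Two bonds have to be made, C7-C1 and N5-C9, while C7-N3 drops to a single bond and C1-C9 drops to a single bond. As drawn, from left to right, this step is a 1,3-dipolar cycloaddition of an azomethine imine to an alkene.

Take the two partners in turn. In the azomethine imine, N3 stands between N5 and C7. It carries the formal positive charge and a methyl group, and it is double-bonded to C7. C7 is a methylene end with two hydrogens and no other substituent. N5 carries the formal negative charge and an acetyl group, attached through the carbonyl carbon.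

The alkene has its double bond between C1 and C9. C9 is a methylene end too. C1 is the substituted end: it bears a methyl group and an acetyl group, whose ketone carbonyl is attached directly to it.

The pairing joins unlike ends. Methylene C7 meets substituted C1, and N5, with its acetyl group, meets methylene C9. The transition state of this step is endo, with the ketone carbonyl s-cis to the C1-C9 double bond.

What is new in the product is a saturated five-membered ring of N5, N3, C7, C1 and C9, with the two nitrogens adjacent. Both formal charges are gone. C1 is now a quaternary stereocentre, bearing its methyl group, its acetyl group and the ring neighbours C7 and C9.

The geometries come from B3LYP-D3(BJ)/def2-SVP; the barriers, electronic energies in the gas phase, count from the complex of the two partners. Counted from the separated molecules this step's barrier at B3LYP-D3(BJ)/def2-SVP is 1.0 kcal/mol: the two first bind to a complex 3.2 kcal/mol below them, and it is from that complex that the climb to the saddle point starts; so the barriers here count from it. One caution: in a basis of this size each partner borrows the other's basis functions once the two are close, which lowers the complex and the transition state by a few kcal/mol against the separated molecules (basis-set superposition). This step's barrier is 4.2 kcal/mol at B3LYP-D3(BJ)/def2-SVP and 6.6 kcal/mol at B3LYP-D3(BJ)/def2-TZVP: it moves by +2.4 kcal/mol. For that change the class's median is +2.3 kcal/mol over 133 steps computed alike; eight of ten lie between +1.6 kcal/mol and +2.9 kcal/mol; this step lies inside that span. Add the class's median to a barrier at B3LYP-D3(BJ)/def2-SVP: in eight of ten or more of these steps the sum lay within 0.7 kcal/mol of the barrier at B3LYP-D3(BJ)/def2-TZVP; on a next step of the class allow for as much. For this step too the sum came within the allowance: 6.5 kcal/mol, 0.1 kcal/mol from its barrier at B3LYP-D3(BJ)/def2-TZVP; taken as it is, the barrier at B3LYP-D3(BJ)/def2-SVP misses that at B3LYP-D3(BJ)/def2-TZVP by 2.4 kcal/mol; this step is one of the 133 steps counted.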